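In `CC(C)[C:3]([CH2:6][O:8][CH:7]=[CH2:2])=[CH2:9]>>CC(C)[C:3](=[CH2:6])[CH2:9][CH2:2][CH:7]=[O:8]`, C2-C9 has to be made and O8-C6 has to be broken. The reactant is an allyl vinyl ether, and the step is a Claisen rearrangement. On one side, O8 carries the vinyl unit, in which C7 is double-bonded to the methylene end C2. On the other side, O8 carries the methylene carbon C6, and C6 leads on to C3. C3 bears an isopropyl group and is double-bonded to the methylene end C9. Read along the chain, the atoms C2, C7, O8, C6, C3 and C9 make a row of six, with a double bond at each end of the row. C2 and C9 are the two ends of the row, so the new bond joins its terminal carbons. O8-C6 is the middle bond of the row.

The other bonds of the row change their order in the same step. C2-C7 drops to a single bond. C7-O8 rises to a double bond, and C7 and O8 are then the aldehyde group of the product. C3-C9 drops to a single bond. C6-C3 rises to a double bond, and C6 is then the methylene end of the alkene on C3. The product is an unsaturated aldehyde: the aldehyde carbon C7 is tied through C2 and C9 to C3, which still bears the isopropyl group. Neither drawn structure holds a ring. At the saddle point, the six reacting atoms form a ring of six atoms, in a chair.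

Energies are electronic, at B3LYP-D3(BJ)/def2-SVP; the barrier is counted from the minimum at the reactant end of the path; each number in a solvent rests on single points at the gas-phase geometries and is set against the gas phase; 0.5 kcal/mol or less counts as about the same. For this rearrangement, the calculation gives a barrier of 27.0 kcal/mol in the gas phase. Acetonitrile lowers the barrier by 1.0 kcal/mol in the conductor-like model and lowers it by 0.8 kcal/mol in SMD. Toluene lowers the barrier by 0.5 kcal/mol in the conductor-like model and lowers it by 0.6 kcal/mol in SMD: the first counts as about the same as in the gas phase. In the conductor-like model the barrier comes out about the same in acetonitrile and in toluene: 0.5 kcal/mol apart. The charges are IAO charges. The labelled atoms are C2, C3, C6, C7, O8 and C9 as drawn: at them C2-C9 forms, O8-C6 breaks, C7-O8 and C6-C3 each rise to a double bond, and C2-C7 and C3-C9 each drop to a single bond. Signs aside, the labelled atoms bear 0.11 e more charge at the transition state than at the reactant end of the path. In every 100 steps computed alike whose labelled atoms bear over 0.10 e more charge, signs aside, at the transition state, acetonitrile in the conductor-like model lowers the barrier in 64, raises it in 16 and leaves it about the same in 20: this step belongs to the 64 with the lower barrier; in SMD acetonitrile lowers this step's barrier.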